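On seeing `CC(C)(C)O[C:1]1=[CH:7][C@H:5](C)[N:6]=[N:3][CH2:4]1>>CC(C)(C)O[C:1](/[CH:7]=[CH:5]\C)=[CH2:4].[N:3]#[N:6]`, the forecaster thought of the energy that dinitrogen would release as it left. The step drawn here, read from left to right, is a retro-Diels-Alder loss of dinitrogen from a 3,6-dihydropyridazine to a diene.

The ring of the reactant holds six atoms, in the order C1, C7, C5, N6, N3 and C4. A tert-butoxy group stands on C1, which carries the ring's carbon-carbon double bond to C7. C5 bears a methyl group, and C4 is a bare methylene. N3 and N6 are joined by a double bond. In the step, C5-N6 and C4-N3 break, and N3-N6 ends as the triple bond of dinitrogen. C1-C4 and C5-C7 gain double-bond character, while C7-C1 drops to a single bond. The open chain that remains runs through C4, C1, C7 and C5, and it keeps the tert-butoxy group on C1 and the methyl group on C5.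

From that release of energy the forecaster inferred an early transition state. The forecaster argued that the methyl group should stabilize positive or radical character at C5. It reasoned that the alkoxy group on C1 should favour rupture at C5 through the double bond to C7. The forecaster concluded that C5-N6 would stretch beyond C4-N3 at the transition state. The forecaster expected both substituents to lower the barrier somewhat against an unsubstituted ring.

The calculation locates a saddle point with a single imaginary frequency of 537i cm-1. Consider the bond to the methyl-bearing carbon: the reactant has C5-N6 measuring 1.50 Å at the reactant end of the path, and the saddle point has C5-N6 measuring 1.82 Å at the transition state. The forecast of 2.25 Å for C5-N6 came out 0.43 Å too long. At the methylene end, the reactant has C4-N3 measuring 1.49 Å at the reactant end of the path, and the saddle point has C4-N3 measuring 1.89 Å at the transition state. The forecast of 2.05 Å for C4-N3 came out 0.16 Å too long. The forecast that C5-N6 would stretch beyond C4-N3 does not hold: C4-N3 is the longer of the two at the transition state.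

Distances alone leave open how far each bond has come, and electronic measures address that question. The charges are IAO charges and the bond orders are of Wiberg's kind, in the IAO basis. The optimised saddle point carries a bond order of 0.58 for C5-N6 at the transition state and a bond order of 0.56 for C4-N3. In the carbon framework it has a bond order of 1.25 for C5-C7, a bond order of 1.26 for C1-C4 and a bond order of 1.52 for C7-C1. Between the two nitrogen atoms stands a bond order of 2.37 for N3-N6. C5-N6 stands at 39% of its change in bond order, and C4-N3 stands at 43% of its change in bond order. On average the two breaking bonds stand at 41% of their change in bond order. The blind forecast that the transition state would be early does not hold: the transition state is central.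

C4-N3 and C5-N6 are about equally far along at the transition state, with a synchronicity of 0.96 at the transition state. Of the stretching of the two breaking bonds in the imaginary mode, C5-N6 makes up 48%, and of the stretching of the two breaking bonds in the imaginary mode, C4-N3 makes up 52%. Along the path the bonds change in one stage. The departing nitrogen atoms begin with a charge of -0.10 e on N3 at the reactant end of the path and a charge of -0.11 e on N6. The saddle point has a charge of -0.07 e on N3 at the transition state and a charge of -0.07 e on N6.

The remaining question concerns the energy of the step. Unless something else is named, an energy here is an electronic energy at B3LYP-D3(BJ)/def2-SVP in the gas phase, and a barrier is counted from the reactant at its lowest located minimum. The overall change comes out as a reaction energy of -30.7 kcal/mol in electronic energy between the separate, relaxed molecules of the two sides at B3LYP-D3(BJ)/def2-SVP in the gas phase. The way up to the saddle point presents a 13.6 kcal/mol barrier in electronic energy above the reactant at its lowest located minimum at B3LYP-D3(BJ)/def2-SVP in the gas phase. The blind forecast of 29.0 kcal/mol for the barrier in electronic energy above the reactant at its lowest located minimum at B3LYP-D3(BJ)/def2-SVP in the gas phase came out 15.4 kcal/mol too high.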